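`N#Cc1cccc([C:3]2=[C:1](C(F)(F)F)[CH2:4][O:5][C:8](=O)[CH2:2]2)c1>>N#Cc1cccc([C:3]([C:1](C(F)(F)F)=[CH2:4])=[CH2:2])c1.O=[C:8]=[O:5]`

`N#CC[C:3]1=[C:1](C(F)(F)F)[CH2:4][O:5][C:8](=O)[CH2:2]1>>N#CC[C:3]([C:1](C(F)(F)F)=[CH2:4])=[CH2:2].O=[C:8]=[O:5]`

Read from left to right, both reactions drawn here are of one class: each is a retro-hetero-Diels-Alder loss of carbon dioxide from a 3,6-dihydro-2-pyranone to a diene.

What stays the same in the 3-cyanophenyl member and the cyanomethyl member is the ring and the way it comes apart. Each starting molecule is a six-membered ring ester with one carbon-carbon double bond in the ring. Going round the ring, C8 is the carbonyl carbon, bonded to the ring oxygen O5 and to the methylene carbon C2. O5 is bonded to the methylene carbon C4, C4 to C1, C1 by the double bond to C3, and C3 to C2. C1 carries a trifluoromethyl group.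

Two bonds break in each reaction, C2-C8 and C4-O5, and no new bond forms between atoms that were apart. C2-C3 rises to a double bond, C1-C4 rises to a double bond, and C3-C1 drops to a single bond. O5-C8 rises to a double bond, beside the carbonyl oxygen already on C8. The products are carbon dioxide, made of C8 and its two oxygens, and an open chain of C2, C3, C1 and C4 with methylene ends at C2 and C4.

The one change is the group on C3. In the 3-cyanophenyl member, C3 carries a benzene ring directly, with a cyano group at the meta position of that ring. In the cyanomethyl member, C3 carries a methylene group bearing a cyano group. Neither breaking bond touches C3 itself; C3 stands next to C2, one end of the breaking C2-C8 bond.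

The geometries come from B3LYP-D3(BJ)/def2-SVP for both kinds of energy, the harmonic frequencies from the same level; either member's barrier starts from the reactant at its lowest located minimum; a gap is called only where it is larger than 1.0 kcal/mol; the barriers are given at B3LYP-D3(BJ)/def2-SVP, in the gas phase, all of them; to get the zero-point-corrected energy, the harmonic vibrations' zero-point energy is added to the electronic energy.

In electronic energy the calculation gives 38.4 kcal/mol for the 3-cyanophenyl member and 40.3 kcal/mol for the cyanomethyl member: the two lie 1.9 kcal/mol apart, and the 3-cyanophenyl member has the lower barrier.

In the zero-point-corrected energy the barrier is 36.0 kcal/mol for the 3-cyanophenyl member and 37.8 kcal/mol for the cyanomethyl member: the 3-cyanophenyl member has the lower barrier, by 1.8 kcal/mol.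

The barriers move by -2.4 kcal/mol for the 3-cyanophenyl member and by -2.5 kcal/mol for the cyanomethyl member between electronic energy and the zero-point-corrected energy: the gap (the cyanomethyl member's barrier less the 3-cyanophenyl member's) goes from +1.9 kcal/mol to +1.8 kcal/mol and so moves by 0.1 kcal/mol.

Taking the counted pairs of the class together, 387 pairs of 306 reactions, a single barrier moves by a median of 2.5 kcal/mol, the gap of a pair by a median of 0.1 kcal/mol, signs left aside; eight of ten gaps stay within 0.4 kcal/mol; among the 267 pairs with a called gap in electronic energy the order is the same in the zero-point-corrected energy for 257, the other way round for none and too close to call for 10; this pair is one of those counted.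

With a further pair of the class in view, what the gap is in electronic energy serves as the estimate in the zero-point-corrected energy, and eight of ten stay within 0.4 kcal/mol of that; against a gap's 0.1 kcal/mol, a barrier's own median move is 2.5 kcal/mol: twice as much or more; how true the harmonic treatment is lies outside these numbers.

Worked on this pair: a move of 0.1 kcal/mol, within the allowance of 0.4 kcal/mol; the order of the two holds, with the 3-cyanophenyl member the lower in electronic energy as in the zero-point-corrected energy.

How often such an estimate holds was counted on some computed cases of the class; for further cases it may hold less often.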